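`[CH2:1]=[CH:4][CH:3]=[CH2:9].CC[C:5](C=O)=[CH2:2]`

Start with the ring of six reacting atoms at the saddle point: C1, C4, C3, C9, C5 and C2, in that order around. Here is the reaction that brings them into contact, as drawn: `[CH2:1]=[CH:4][CH:3]=[CH2:9].CC[C:5](C=O)=[CH2:2]>>CC[C@:5]1(C=O)[CH2:9][CH:3]=[CH:4][CH2:1][CH2:2]1`. The step drawn here, read from left to right, is a Diels-Alder reaction.

Now read the two molecules. In `[CH2:1]=[CH:4][CH:3]=[CH2:9]` you see C1 and C4 joined by a double bond, C3 and C9 joined by another, and the single bond C4-C3 between them. In `[CH2:2]=[C:5](C=O)CC` the double bond is C2-C5, and C5 carries an ethyl group and a formyl group. What has to change? Two new bonds form, C1-C2 and C9-C5. C1-C4 drops to a single bond, as do C3-C9 and C2-C5, and C4-C3 rises to a double bond. The product `CC[C@:5]1(C=O)[CH2:9][CH:3]=[CH:4][CH2:1][CH2:2]1` is a six-membered ring with the ethyl and formyl groups both on C5.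

Where do the geometries come from? The saddle point and the minima on both sides were optimised at B3LYP-D3(BJ)/def2-SVP in the gas phase, and the saddle point is endo, with the formyl C=O s-cis to the C2-C5 double bond. Every other level you meet today is a single point on those same geometries. Two questions stand open. How high is the barrier at the geometry's own level, and how far does the number differ from one level to another?

Unless something else is named, an energy here is an electronic energy at B3LYP-D3(BJ)/def2-SVP in the gas phase and a barrier is counted from the separated molecules. On that footing the step has a barrier of 12.2 kcal/mol at B3LYP-D3(BJ)/def2-SVP in the gas phase, in electronic energy, above the separated molecules. Beside it the calculation places a reaction energy of -41.2 kcal/mol at B3LYP-D3(BJ)/def2-SVP in the gas phase, in electronic energy, between the separate, relaxed molecules of the two sides.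

Take the other levels by their names. Begin with B3LYP/def2-SVP, which keeps the basis set of the geometry's own level. Here the step has a barrier of 21.8 kcal/mol at B3LYP/def2-SVP//B3LYP-D3(BJ)/def2-SVP in the gas phase, in electronic energy, above the separated molecules. Next to it stands a reaction energy of -32.1 kcal/mol at B3LYP/def2-SVP//B3LYP-D3(BJ)/def2-SVP in the gas phase, in electronic energy, between the separate, relaxed molecules of the two sides. In electronic energy in the gas phase, the change from B3LYP-D3(BJ)/def2-SVP to B3LYP/def2-SVP//B3LYP-D3(BJ)/def2-SVP raises the barrier, counted from the separated molecules, by 9.6 kcal/mol.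

Now keep the functional of the geometry's own level and change the basis set. What do you get at B3LYP-D3(BJ)/def2-TZVP? You get a barrier of 15.8 kcal/mol at B3LYP-D3(BJ)/def2-TZVP//B3LYP-D3(BJ)/def2-SVP in the gas phase, in electronic energy, above the separated molecules. With it comes a reaction energy of -33.2 kcal/mol at B3LYP-D3(BJ)/def2-TZVP//B3LYP-D3(BJ)/def2-SVP in the gas phase, in electronic energy, between the separate, relaxed molecules of the two sides. In electronic energy in the gas phase, the change from B3LYP-D3(BJ)/def2-SVP to B3LYP-D3(BJ)/def2-TZVP//B3LYP-D3(BJ)/def2-SVP raises the barrier, counted from the separated molecules, by 3.6 kcal/mol.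

What if the functional and the basis set both change? The step then shows a barrier of 16.5 kcal/mol at M06-2X/6-311+G(d,p)//B3LYP-D3(BJ)/def2-SVP in the gas phase, in electronic energy, above the separated molecules. Its companion is a reaction energy of -43.0 kcal/mol at M06-2X/6-311+G(d,p)//B3LYP-D3(BJ)/def2-SVP in the gas phase, in electronic energy, between the separate, relaxed molecules of the two sides. In electronic energy in the gas phase, the change from B3LYP-D3(BJ)/def2-SVP to M06-2X/6-311+G(d,p)//B3LYP-D3(BJ)/def2-SVP raises the barrier, counted from the separated molecules, by 4.3 kcal/mol.

Next, PBE0-D3(BJ)/def2-TZVP shares its basis set with B3LYP-D3(BJ)/def2-TZVP. The calculation there has a barrier of 13.2 kcal/mol at PBE0-D3(BJ)/def2-TZVP//B3LYP-D3(BJ)/def2-SVP in the gas phase, in electronic energy, above the separated molecules. Alongside stands a reaction energy of -45.0 kcal/mol at PBE0-D3(BJ)/def2-TZVP//B3LYP-D3(BJ)/def2-SVP in the gas phase, in electronic energy, between the separate, relaxed molecules of the two sides.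

Finally, back on the basis set you started from, the step has a barrier of 16.0 kcal/mol at ωB97X-D/def2-SVP//B3LYP-D3(BJ)/def2-SVP in the gas phase, in electronic energy, above the separated molecules. Its companion is a reaction energy of -49.4 kcal/mol at ωB97X-D/def2-SVP//B3LYP-D3(BJ)/def2-SVP in the gas phase, in electronic energy, between the separate, relaxed molecules of the two sides. In electronic energy in the gas phase, the change from B3LYP-D3(BJ)/def2-SVP to ωB97X-D/def2-SVP//B3LYP-D3(BJ)/def2-SVP raises the barrier, counted from the separated molecules, by 3.8 kcal/mol.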